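Start with what the forecaster had on the desk. It had the drawn structures, the list of bonds that change, and the question; it had no energy, no length and no bond order from any calculation. You are in the same position for a moment, so look at the reactant, `C=[C:5](O)[O:6][NH:9][OH:1]`. C5 carries a hydroxyl group, a double bond to a methylene end, and O6. From O6 the chain runs on to N9, then to O1, and O1 holds H1. The products are `C=[CH:5]O` and `[O:1]=[NH+:9][O-:6]`. What has to happen? The bond C5-H1 forms, O1-H1 breaks, and C5-O6 breaks. Count the atoms that take part, H1, O1, N9, O6 and C5, and you have a ring of five atoms at the transition state.

How did the forecast go from there? The forecaster pictured a cyclic fragmentation in which the hydrogen would cross the ring to carbon while the oxygen leaves. It reasoned that a loop of five atoms should be less comfortable than the six-atom version of such a shift. It also reasoned that the nitrogen-oxygen single bond next to O6 would stay intact, so the barrier should lie below that of a homolytic rupture yet above that of a relaxed pericyclic shift. For the geometry, the forecaster thought that the carbon would pull the hydrogen across before the leaving oxygen had departed. The hydrogen was therefore expected to be largely detached from its oxygen, and the carbon-oxygen bond was expected to be clearly stretched. The forecaster judged that breaking and forming would be balanced, and it guessed a central transition state.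

Now to the computed path, geometry first. Where does the hydrogen start? The optimised reactant has O1-H1 measuring 0.98 Å at the reactant end of the path, and the saddle point has O1-H1 measuring 1.23 Å at the transition state. The forecast of 1.25 Å for O1-H1 was 0.02 Å too long, which counts as a hit. On its other side, the same hydrogen shows C5-H1 measuring 1.39 Å. And the leaving oxygen? In the calculation you find C5-O6 measuring 1.36 Å at the reactant end of the path, against C5-O6 measuring 1.87 Å at the transition state. On this bond, the forecast of 1.95 Å for C5-O6 was 0.08 Å too long, which counts as a hit.

How far have the bonds come in terms of electrons? A word on the conventions: bond orders are Wiberg bond orders in the IAO basis and charges are IAO charges, at B3LYP-D3(BJ)/def2-SVP. For the two breaking bonds, the bond order of O1-H1 at the transition state, 0.46, and that of C5-O6, 0.47, are about the same. The new bond to carbon has a bond order of 0.43 for C5-H1 at the transition state. On average the three forming and breaking bonds stand at 49% of their change in bond order. As for where the saddle point lies along the way, the blind forecast that the transition state would be central holds: this is a central transition state.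

What remains is the height of the climb. Before any energy, note that energies are given in electronic energy at ωB97M-V/def2-TZVP//B3LYP-D3(BJ)/def2-SVP in the gas phase, unless something else is named, and a barrier is counted from the minimum at the reactant end of the path. The end points are separated by a reaction energy in electronic energy between the minima at the two ends of the path at ωB97M-V/def2-TZVP//B3LYP-D3(BJ)/def2-SVP in the gas phase that comes to -3.6 kcal/mol. Between them the calculation places a barrier of 63.1 kcal/mol in electronic energy above the minimum at the reactant end of the path at ωB97M-V/def2-TZVP//B3LYP-D3(BJ)/def2-SVP in the gas phase. Set beside that number, the blind forecast of 38.0 kcal/mol for the barrier in electronic energy above the minimum at the reactant end of the path at ωB97M-V/def2-TZVP//B3LYP-D3(BJ)/def2-SVP in the gas phase was 25.1 kcal/mol too low.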